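What do people mean by the barrier of this step, `N#C[c:9]1[cH:8][cH:2]o[cH:4]1.COC[C:3](C)=[S:6]>>COC[C@@:3]1(C)[C@H:4]2O[C@H:2]([CH:8]=[C:9]2C#N)[S:6]1`, when one saddle point seems to carry several different numbers?

Let us start with the bonds. Two new bonds have to be made, C4-C3 and C2-S6. In the thiocarbonyl partner `COC[C:3](C)=[S:6]`, C3-S6 drops to a single bond. In the five-membered ring of the diene `N#C[c:9]1[cH:8][cH:2]o[cH:4]1`, C4-C9 drops to a single bond, C8-C2 drops to a single bond, and C9-C8 rises to a double bond. The ring oxygen stays bonded to C2 and C4, and the cyano group stays on C9. The product is the bicyclic `COC[C@]1(C)S[C@H]2C=C(C#N)[C@@H]1O2`.

The step drawn here, read from left to right, is a hetero-Diels-Alder reaction of a diene with a thiocarbonyl compound.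

At the transition state the reacting atoms C4, C9, C8, C2, S6 and C3 form a ring of six atoms, and the shape is exo, with the methoxymethyl group as the reference group.

Now to your question. A barrier is a difference between two energies, and it has a value once we have said which energy we mean, where we count from, which method we use and what surrounds the molecules. That leaves several things to ask. How high does the saddle point stand? How does that number change with the level? How does it change with the medium? And where does the step end?

We need one convention before any number appears: unless the sentence names something else, read every energy as electronic energy at ωB97M-V/def2-TZVP on geometries from B3LYP-D3(BJ)/def2-SVP in the gas phase and every barrier as measured from the separated molecules. How high is the saddle point, then? The calculation arrives at a 10.3 kcal/mol barrier above the separated molecules, in electronic energy at ωB97M-V/def2-TZVP//B3LYP-D3(BJ)/def2-SVP in the gas phase.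

Now keep the geometries in place and change only the level used for the energy. With the saddle point and the minima on both sides kept as optimised at B3LYP-D3(BJ)/def2-SVP, the barrier in electronic energy above the separated molecules in the gas phase comes to 5.2 kcal/mol at B3LYP-D3(BJ)/def2-SVP, 5.3 kcal/mol at B3LYP-D3(BJ)/6-31G(d), 7.7 kcal/mol at M06-2X/6-311+G(d,p), 10.2 kcal/mol at M06-2X/def2-TZVP and 10.3 kcal/mol at ωB97M-V/def2-TZVP.

Each of these values can be read against the level that produced the geometries. For the first comparison, from B3LYP-D3(BJ)/def2-SVP to B3LYP-D3(BJ)/6-31G(d)//B3LYP-D3(BJ)/def2-SVP the barrier, counted from the separated molecules, moves by 0.1 kcal/mol: the two values count as about the same; both barriers are in electronic energy in the gas phase. Next, from B3LYP-D3(BJ)/def2-SVP to M06-2X/6-311+G(d,p)//B3LYP-D3(BJ)/def2-SVP the barrier, counted from the separated molecules, rises by 2.5 kcal/mol; both barriers are in electronic energy in the gas phase. The third comparison is this: from B3LYP-D3(BJ)/def2-SVP to M06-2X/def2-TZVP//B3LYP-D3(BJ)/def2-SVP the barrier, counted from the separated molecules, rises by 5.0 kcal/mol; both barriers are in electronic energy in the gas phase.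

Last comes the medium, the surroundings of the molecules in the model. Two solvents appear here, each with two continuum models. For the first solvent, going from the gas phase to a conductor-like polarizable continuum model of acetonitrile at B3LYP-D3(BJ)/def2-SVP, in electronic energy, raises the barrier, counted from the separated molecules, by 1.6 kcal/mol. With its second model, going from the gas phase to the SMD (solvation model based on density) continuum model of acetonitrile at B3LYP-D3(BJ)/def2-SVP, in electronic energy, raises the barrier, counted from the separated molecules, by 1.6 kcal/mol. Turning to the other solvent, going from the gas phase to a conductor-like polarizable continuum model of toluene at B3LYP-D3(BJ)/def2-SVP, in electronic energy, moves the barrier, counted from the separated molecules, by 0.9 kcal/mol: the two values count as about the same. With its second model, going from the gas phase to the SMD (solvation model based on density) continuum model of toluene at B3LYP-D3(BJ)/def2-SVP, in electronic energy, raises the barrier, counted from the separated molecules, by 1.5 kcal/mol.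

So much for the climb to the saddle point. Where does the step lead?

The step has a reaction energy that comes to -3.9 kcal/mol between the minima at the two ends of the path, in electronic energy at B3LYP-D3(BJ)/def2-SVP in the gas phase.

The step shows a reaction energy that comes to -9.2 kcal/mol between the minima at the two ends of the path, in electronic energy at ωB97M-V/def2-TZVP//B3LYP-D3(BJ)/def2-SVP in the gas phase.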